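Suppose we stand where the forecaster stood. It could see the drawn structures and the list of bonds that change, and it could see no number from the calculation. So let us draw what it saw, for the substrate and the pyridone on the left and the two products on the right: `[NH2+:1]([C@@]([O-:2])(OC(C)(C)C)Oc1ccccc1)[C@@H]1[C@@H](NC(=O)C)[C@@H](C=C(C(=O)O)C1)OCCC(F)(F)F.c1[c:9](=[O:10])[nH:6]ccc1>>c1c(cccc1)O[C@](OC(C)(C)C)([NH:1][C@@H]1[C@H]([C@@H](C=C(C1)C(O)=O)OCCC(F)(F)F)NC(C)=O)[OH:2].c1ccc[n:6][c:9]1[OH:10]`

In kind, the step is a proton relay by way of 2-pyridone which converts a zwitterionic tetrahedral adduct into the neutral form.

Let us read the board slowly. The substrate carries a positive formal charge on N1 and a negative one on O2. Both of these atoms are bonded to one tetrahedral carbon, which also bears a phenoxy group and a tert-butoxy group. In the pyridone, H6 sits on N6, and O10 is the carbonyl oxygen on C9. Two bonds form, O2-H6 and H1-O10. Two bonds break, N1-H1 and N6-H6. O10-C9 drops to a single bond.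

The forecaster reasoned that the separated charges should be very poorly stabilised. It argued that the alkoxide should be a strong base and that the ammonium should be made more acidic by the two oxygens on its neighbouring carbon. Neutralising both charges was expected to be strongly downhill, even though the pyridone would end up as its less favoured tautomer. The forecaster thought that the reactant minimum should exist only because two contacts between the partners hold the adduct in a shallow well. It judged that so exergonic a step should have a barrier to match.

On the geometry, the forecaster reasoned that the alkoxide should be the stronger driving partner, so H6 should move first. It expected H6 to sit largely on O2 at the saddle point. The forecaster argued that the developing pyridonate-like ring should make O10 more basic and pull H1 from N1. It expected H1 to lag, closer to being shared or attached to N1.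

Now we turn to the calculation. The energies and structures are those of a neural network potential named OrbMol v2. The scale is gas-phase electronic energy, from the minimum at the start of the path, unless noted; at the reactant end the molecules form a single complex.

Our first question is how high the climb is, and here we write down a 4.7 kcal/mol barrier. The blind forecast of 3.0 kcal/mol for the barrier was 1.7 kcal/mol too low. For the step as a whole we note a reaction energy of -3.3 kcal/mol, from start to end of the path, with the products together as one complex. The path started from a single starting conformer.

Next come the bonds, and we fix one convention: the Wiberg bond orders were taken from GFN2-xTB. In the product, O2 and H6 stand at an O2-H6 distance of 0.99 Å at the end of the path, and the saddle point has O2-H6 measuring 1.14 Å in the transition state. The forecast of 1.15 Å for O2-H6 lay 0.01 Å too long. The same pair carries a bond order of 0.51 for O2-H6.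

On the nitrogen side of H6, we compare an N6-H6 distance of 1.05 Å at the reactant end with N6-H6 of length 1.36 Å in the transition state. There we also read a bond order of 0.35 for N6-H6.

Now H1. The reactant has N1-H1 at 1.05 Å at the path's start, and the saddle point has an N1-H1 length of 1.12 Å at the saddle point. We add a bond order of 0.65 for N1-H1. Side by side, N6-H6 in the transition structure, 1.36 Å, is longer than N1-H1, 1.12 Å.

In the pyridone ring, O10-C9 shows a bond order of 1.37 for O10-C9 in the transition state. The last contact on the board, H1-O10, has a bond order of 0.23 for H1-O10. In the product this pair stands at an H1-O10 distance of 1.00 Å at the path's end, and the saddle point has H1-O10 of length 1.44 Å at the saddle point. The guess of 1.35 Å for H1-O10 lay 0.09 Å too short. The potential mimics ωB97M-V with def2-TZVPD. A shift fitted to DFT on like steps lowered the energy of the saddle point by three tenths of a kcal/mol.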